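Notes to self on what "the barrier" of this elimination means. Start from the drawing: `[OH-:7].[CH3:5][CH2:4][Cl:9]>>[OH2:7].[CH2:5]=[CH2:4].[Cl-:9]`. The base `[OH-:7]` carries the negative charge on O7. The substrate `[CH3:5][CH2:4][Cl:9]` has two carbons: C4 bears the chlorine Cl9 and two hydrogens, and its neighbour C5 is a methyl carbon, H5 being one of its hydrogens. Neither carbon carries any further carbon group. In this one step O7-H5 forms, H5-C5 breaks, C4-Cl9 breaks, and C5-C4 rises to a double bond. The products are water, ethene and chloride. The transition state has the anti shape.

Now the view from the structures alone. The forecaster reasoned that the anti arrangement should suit such an elimination. It reasoned that no extra alkyl group would stabilise the growing double bond. The forecaster judged chloride a reasonable leaving group on a moderately strong bond, so that a real barrier should remain. The forecaster argued that the continuum would stabilise the compact hydroxide, and that part of this would be lost once the charge spreads out at the transition state. For the reaction energy, the forecaster thought the trade of bonds very favourable, but it reasoned that the medium should mute the gain, since hydroxide would be stabilised more than chloride.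

Convention for everything below: the level is ωB97M-V/def2-TZVP//B3LYP-D3(BJ)/ma-def2-SVP (with p functions on hydrogen) in a conductor-like polarizable continuum model of acetonitrile and the energies are given in electronic energy, unless something else is named; a barrier is counted from the separated molecules; the geometries were optimised in that medium too. With that fixed, the calculation gives a barrier in electronic energy above the separated molecules at ωB97M-V/def2-TZVP//B3LYP-D3(BJ)/ma-def2-SVP (with p functions on hydrogen) in a conductor-like polarizable continuum model of acetonitrile that comes to 10.3 kcal/mol. On the barrier: the blind forecast of 14.0 kcal/mol for the barrier in electronic energy above the separated molecules at ωB97M-V/def2-TZVP//B3LYP-D3(BJ)/ma-def2-SVP (with p functions on hydrogen) in a conductor-like polarizable continuum model of acetonitrile came out 3.7 kcal/mol too high. For the whole step the calculation gives a reaction energy in electronic energy between the separate, relaxed molecules of the two sides at ωB97M-V/def2-TZVP//B3LYP-D3(BJ)/ma-def2-SVP (with p functions on hydrogen) in a conductor-like polarizable continuum model of acetonitrile that comes to -33.7 kcal/mol. On the reaction energy: the blind forecast of -32.0 kcal/mol for the reaction energy in electronic energy between the separate, relaxed molecules of the two sides at ωB97M-V/def2-TZVP//B3LYP-D3(BJ)/ma-def2-SVP (with p functions on hydrogen) in a conductor-like polarizable continuum model of acetonitrile came out 1.7 kcal/mol too high, which counts as a hit.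

Next question: from where is the count started? Taking the other starting point, the calculation gives a barrier in electronic energy above the complex of the two partners at ωB97M-V/def2-TZVP//B3LYP-D3(BJ)/ma-def2-SVP (with p functions on hydrogen) in a conductor-like polarizable continuum model of acetonitrile that comes to 12.8 kcal/mol. At the geometry's own level, the barrier in electronic energy at B3LYP-D3(BJ)/ma-def2-SVP (with p functions on hydrogen) in a conductor-like polarizable continuum model of acetonitrile counted from the complex of the two partners and that counted from the separated molecules lie 0.8 kcal/mol apart, which counts as about the same. The depth of the complex is no sharp number here: in a double-zeta basis close partners borrow each other's basis functions, and that lowers both the complex and the transition state by a few kcal/mol against the separated molecules.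

Then the level of theory, same saddle point throughout. According to the calculation, keeping the structures of the saddle point and of the minima on both sides as B3LYP-D3(BJ)/ma-def2-SVP (with p functions on hydrogen) gave them, the barrier in electronic energy above the separated molecules in a conductor-like polarizable continuum model of acetonitrile is 9.3 kcal/mol at B3LYP-D3(BJ)/ma-def2-SVP (with p functions on hydrogen), 5.8 kcal/mol at B3LYP-D3(BJ)/def2-TZVP, 10.8 kcal/mol at M06-2X/def2-TZVP, 10.4 kcal/mol at ωB97X-D/def2-TZVP and 10.3 kcal/mol at ωB97M-V/def2-TZVP.

Finally the medium. According to the calculation, going from the gas phase to a conductor-like polarizable continuum model of dichloromethane at B3LYP-D3(BJ)/ma-def2-SVP (with p functions on hydrogen), both on the geometries optimised in a conductor-like polarizable continuum model of acetonitrile, in electronic energy, raises the barrier, counted from the separated molecules, by 27.1 kcal/mol. For the medium of the geometries, going from the gas phase to a conductor-like polarizable continuum model of acetonitrile at B3LYP-D3(BJ)/ma-def2-SVP (with p functions on hydrogen), both on the geometries optimised in a conductor-like polarizable continuum model of acetonitrile, in electronic energy, raises the barrier, counted from the separated molecules, by 29.7 kcal/mol. For the third medium, going from the gas phase to a conductor-like polarizable continuum model of water at B3LYP-D3(BJ)/ma-def2-SVP (with p functions on hydrogen), both on the geometries optimised in a conductor-like polarizable continuum model of acetonitrile, in electronic energy, raises the barrier, counted from the separated molecules, by 30.1 kcal/mol.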